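In `COC(=O)[C:5](/[CH:3]=[CH:8]\[CH:4]=[CH:9]\C)=[C:7]=O>>COC(=O)[C:5]1=[CH:3][CH:8]=[CH:4][C@@H:9](C)[C:7]1=O` no bond has to break, and the one bond to make is C7-C9. The step drawn here, read from left to right, is a six-electron ring closure of a dienylketene to a cyclohexa-2,4-dienone. The reactant is a ketene: C7 carries the oxygen and is doubly bonded to C5. C5 also bears a methyl ester group and the open chain C3, C8, C4, C9, which has the double bonds C3-C8 and C4-C9 joined by the single bond C8-C4. Each of C3, C8 and C4 carries one hydrogen; C9, the end of the chain, carries one hydrogen and a methyl group. C7 and C9 are the two ends that meet. The remaining changes are a shift of the double bonds. C7-C5 drops to a single bond, and so do C3-C8 and C4-C9. C5-C3 rises to a double bond, and C8-C4 rises to a double bond. The product has a new six-membered carbon ring, closed through C7-C9. In it C7 is a ketone carbon, and C9 has become a stereocentre bearing hydrogen and methyl. Counted from the reactant at its lowest located minimum: electronic energies, gas phase, geometries from B3LYP-D3(BJ)/def2-SVP throughout. 12.5 kcal/mol at B3LYP/def2-SVP, 9.8 kcal/mol at B3LYP-D3(BJ)/def2-SVP: this step's barrier moves by -2.7 kcal/mol between the two. That move has a median of -2.0 kcal/mol in its class (115 steps computed alike) and runs from -3.6 kcal/mol to -1.0 kcal/mol in eight of ten: this step lies inside that span. For a next step of this class computed alike, add the class's median to its barrier at B3LYP/def2-SVP and allow 1.6 kcal/mol either way for the barrier at B3LYP-D3(BJ)/def2-SVP: of the steps counted, eight of ten or more bear that out. Left as it stands, this step's 12.5 kcal/mol at B3LYP/def2-SVP lies 2.7 kcal/mol from its barrier at B3LYP-D3(BJ)/def2-SVP; the class's median added gives a sum of 10.5 kcal/mol, 0.7 kcal/mol away: within the allowance. This step does not belong to the 115 steps counted.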